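How high is the barrier of the step `COC[C:2](=[O:8])[CH2:3][Si:6](C)(C)C>>COC[C:2]([O:8][Si:6](C)(C)C)=[CH2:3]`, and what happens to its bonds along the path?

As drawn, C2 carries the carbonyl oxygen O8 and a methoxymethyl group, and its neighbour C3 is a methylene carbon bonded to Si6, which bears three methyl groups. The methoxymethyl group stays on C2 on both sides of the drawing, and the three methyl groups stay on Si6. Si6-O8 forms and Si6-C3 breaks, while C2-O8 drops to a single bond and C3-C2 rises to a double bond. The step drawn here, read from left to right, is a 1,3-shift of a silyl group from carbon to oxygen.

From these structures, the forecaster reasoned that silicon would readily take up a fifth ligand. O8 should therefore reach Si6 and build a partial bond while Si6-C3 stayed largely intact. Si6-O8 would then change before Si6-C3. The forecaster concluded that the path would run in two stages: O8 would associate with Si6, and C3 would then be expelled. It reasoned that a silicon-oxygen bond would be much stronger than a silicon-carbon bond and that this would pull the transition state toward the middle. The forecaster expected a central transition state. The forecaster argued that the need to break a strong silicon-carbon bond would keep the barrier up, and it guessed a value for the barrier on these grounds.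

Now the path itself. What follows is electronic energy at B3LYP-D3(BJ)/def2-SVP in the gas phase wherever nothing else is named, with each barrier counted from the minimum at the reactant end of the path. By bond order is meant the Wiberg bond order in the IAO basis.

The atom to look at is Si6, with its two partners O8 and C3: at 25% of the stretch of the path in which the bonds change the electronic energy at B3LYP-D3(BJ)/def2-SVP in the gas phase is 25.2 kcal/mol above the minimum at the reactant end of the path, with Si6-O8 at 2.22 Å (bond order 0.18), Si6-C3 at 2.06 Å (0.68).

Where does the transition state lie? The transition state lies at 51% of the stretch of the path in which the bonds change. The blind forecast that the transition state would be central holds: judged by how far the bond changes have come at the transition state, 53% on average (under 40% early, over 60% late), the transition state is central; the per cent of the stretch says where it lies on the way, which is another measure.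

How high is that saddle point? The calculation gives a barrier of 31.0 kcal/mol in electronic energy above the minimum at the reactant end of the path at ωB97M-V/def2-TZVP//B3LYP-D3(BJ)/def2-SVP in the gas phase. Beside it stands a barrier of 34.8 kcal/mol in electronic energy above the minimum at the reactant end of the path at B3LYP-D3(BJ)/def2-SVP in the gas phase. The blind forecast of 27.0 kcal/mol for the barrier in electronic energy above the minimum at the reactant end of the path at B3LYP-D3(BJ)/def2-SVP in the gas phase came out 7.8 kcal/mol too low.

Do Si6-O8 and Si6-C3 change together or one after the other? Si6-O8 is half changed at 51% of the stretch of the path in which the bonds change, and Si6-C3 is half changed at 48% of that stretch. The blind forecast that Si6-O8 would change before Si6-C3 along the path stays open: the calculation does not settle it. As for the shape of the path, the forecast that the path would run in two stages does not hold: the path has a single stage.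

Beyond the saddle point the atom to look at remains Si6: at 98% of the stretch of the path in which the bonds change the electronic energy at B3LYP-D3(BJ)/def2-SVP in the gas phase is 14.0 kcal/mol above the minimum at the reactant end of the path, with Si6-O8 at 1.76 Å (bond order 0.68), Si6-C3 at 2.79 Å (0.03).

At 98% of that stretch the path is not yet at its end: the energy there lies 21.5 kcal/mol above the minimum at the product end of the path. The calculation puts the whole step at a reaction energy of -7.5 kcal/mol in electronic energy between the minima at the two ends of the path at B3LYP-D3(BJ)/def2-SVP in the gas phase.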